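Both reactants are four-membered lactones, drawn as `O=[C:1]1[CH2:4][C@:2](C(=O)C(F)(F)F)(C(F)(F)F)[O:6]1` and `O=[C:1]1[CH2:4][C@:2](C2OCCO2)(C(F)(F)F)[O:6]1`. In each ring, C2 carries the ring oxygen O6, the methylene carbon C4 and a trifluoromethyl group. Its fourth substituent is what varies: a trifluoroacetyl group or a dioxolanyl group. Each ring falls apart into ketene and a ketone, `O=C([C:2](=[O:6])C(F)(F)F)C(F)(F)F` from the trifluoroacetyl member and `[O:6]=[C:2](C1OCCO1)C(F)(F)F` from the dioxolanyl member. C4-C2 and O6-C1 break, while C4-C1 rises to a double bond and C2-O6 rises to a double bond. The varied group sits directly on C2, an atom that loses a bond to carbon and gains double-bond character toward oxygen.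

The forecaster reasoned that C2 would become a partly positive centre of the oxocarbenium type in the transition state. It argued that the substituent on C2 would matter through its effect on that charge. The strongly withdrawing trifluoroacetyl group should raise the barrier next to such a centre. The dioxolanyl group was thought to withdraw only mildly by induction. The forecaster concluded that the dioxolanyl member would have the lower barrier, and it guessed a margin for the gap.

Barriers are counted from the reactant at its lowest located minimum; unless something else is named they are given in electronic energy, in the gas phase, at ωB97M-V/def2-TZVP//B3LYP-D3(BJ)/def2-SVP. On the direction of the effect, the blind forecast that the 1,3-dioxolan-2-yl member would have the lower barrier does not hold: the barrier in electronic energy above the reactant at its lowest located minimum at ωB97M-V/def2-TZVP//B3LYP-D3(BJ)/def2-SVP in the gas phase for the 1,3-dioxolan-2-yl member, 54.3 kcal/mol, is higher than that for the trifluoroacetyl member, 53.2 kcal/mol. The blind forecast of 3.0 kcal/mol for the gap by which the 1,3-dioxolan-2-yl member would lie below the other, both barriers taken in electronic energy above the reactant at its lowest located minimum at ωB97M-V/def2-TZVP//B3LYP-D3(BJ)/def2-SVP in the gas phase, came out 4.1 kcal/mol too large. Set side by side, the barrier in electronic energy above the reactant at its lowest located minimum at ωB97M-V/def2-TZVP//B3LYP-D3(BJ)/def2-SVP in the gas phase of the 1,3-dioxolan-2-yl member lies 1.1 kcal/mol above that of the trifluoroacetyl member.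

Each transition state is the next thing to look at. The varied group stands on C2, and the breaking bond at that atom is C4-C2; then comes O6-C1, one atom away from C2. By bond order is meant the Wiberg bond order in the IAO basis, at B3LYP-D3(BJ)/def2-SVP. Across the two optimised structures, the two members are about the same in the C4-C2 distance, the O6-C1 distance, the share of its change in bond order that C4-C2 has made and the share of its change in bond order that O6-C1 has made, all at the transition state. Within each member, the two bonds can be set against each other: at the transition state of the trifluoroacetyl member, C4-C2 is less advanced than O6-C1, and at the transition state of the 1,3-dioxolan-2-yl member, O6-C1 is further along than C4-C2. As for the position on the path, the transition state is late in both members.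

The step ends at ketene and the ketone of each member, and for these separated products the reaction energy in electronic energy between the separate, relaxed molecules of the two sides at ωB97M-V/def2-TZVP//B3LYP-D3(BJ)/def2-SVP in the gas phase for the 1,3-dioxolan-2-yl member, 39.1 kcal/mol, is higher than that for the trifluoroacetyl member, 37.3 kcal/mol. For the level used to obtain the geometries, the barrier in electronic energy above the reactant at its lowest located minimum at B3LYP-D3(BJ)/def2-SVP in the gas phase for the 1,3-dioxolan-2-yl member, 53.7 kcal/mol, is higher than that for the trifluoroacetyl member, 52.6 kcal/mol.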